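Groups first, as drawn in `C[C:5]1=[C:4](c2ccc(F)cc2)[N:2](C)[C:3](=[O:8])[C:9]1=O>>C[C:5](/[C:4](c1ccc(F)cc1)=[N:2]/C)=[C:9]=O.[C-:3]#[O+:8]`: C5 carries a methyl group, C4 a para-fluorophenyl group, and N2 a methyl group of its own. As drawn, from left to right, this step is a loss of carbon monoxide from a pyrrole-2,3-dione to an imidoylketene. The reactant is a five-membered ring built from C5, C4, N2, C3 and C9, with a double bond between C5 and C4. C3 and C9 are neighbouring carbonyl carbons: C3 holds O8 and is bonded to N2, while C9 holds the other oxygen and is bonded to C5. C3 has no partners beyond N2, C9 and O8, and it is the one ring atom absent from the open-chain product. N2-C3 breaks and C3-C9 breaks, which opens the ring and frees C3 with O8 as the diatomic product, drawn with a formal negative charge on C3 and a formal positive charge on O8. C3-O8, a double bond in the reactant, is a triple bond in that product. In the open-chain product, N2-C4 rises to a double bond, C5-C4 drops to a single bond, and C9-C5 rises to a double bond. C9 is now the central carbon of the ketene unit, double-bonded to both C5 and its oxygen. C5 is the substituted end of that unit, bearing the methyl group and C4. The barriers told here are electronic energies, all at B3LYP-D3(BJ)/def2-SVP; barriers are heights above the reactant at its lowest located minimum; the geometries are those optimised in the gas phase, and a solvent model enters by single-point energies on them. This step has a barrier of 50.6 kcal/mol in the gas phase and one of 55.7 kcal/mol in a conductor-like polarizable continuum model of acetonitrile, and the shift is +5.1 kcal/mol. Looking at all 245 counted steps of this class, the shift of the barrier has +5.1 kcal/mol as its median and +4.0 kcal/mol to +6.0 kcal/mol as the span of eight in ten; this step, itself counted, lies within that span. When a further step of the class is taken up, its barrier in the gas phase plus 5.1 kcal/mol stands for the one in the conductor-like model of acetonitrile; the margin on that is 1.1 kcal/mol, the span's greatest distance from the median; that margin is on the change of medium alone. Put to this step, the rule gives 50.6 kcal/mol plus 5.1 kcal/mol, or 55.7 kcal/mol: to the tenth the barrier computed in the conductor-like model of acetonitrile; the barrier in the gas phase, left as it is, lies 5.1 kcal/mol from the value computed in the conductor-like model of acetonitrile.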